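Looking only at `C=C[C:3]#[N+:2][O-:7].CC[C:6]#[C:4]C>>C=C[c:3]1[n:2][o:7][c:6](CC)[c:4]1C`, how close can a forecast come to the transition state?

Let us go through it patiently, and begin with what the forecaster could see. It could see the structures, the bonds that change, the level and the medium. It could see no number of the calculation.

As drawn, from left to right, this step is a 1,3-dipolar cycloaddition of a nitrile oxide to an alkyne. Partner A is `C=C[C:3]#[N+:2][O-:7]`, which bears N2, C3 and O7, and partner B is `C[C:4]#[C:6]CC`, which bears C4 and C6.

Now read the drawing from left to right. Partner A has a triple bond between C3 and N2, with a formal positive charge on N2 and a formal negative charge on O7. Partner B has a triple bond between C4 and C6. C3 carries the vinyl group, C4 a methyl group and C6 an ethyl group. The new bond C3-C4 forms between the partners, and the new bond O7-C6 forms on the other side. The product is a ring of five atoms, with N2 and O7 bonded to each other inside it.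

The forecaster pictured both new bonds closing in a single kinetic step. The forecaster reasoned that the stabilisation of the product ring would make the step strongly downhill. The forecaster concluded that the transition state should be early and reactant-like. The forecaster thought that the vinyl group on C3 would delocalise the dipole and add to the barrier. The forecaster judged that C4 and C6 would be nearly equivalent electronically. It reasoned that the carbon end of the dipole should have an intrinsic preference to bond, and that O7-C6 should stay the longer forming bond. From these points it guessed one figure for the barrier and one distance for each forming bond.

Now we can open the calculation. Before the energies, one convention: unless the sentence names something else, read every energy as enthalpy at ωB97M-V/def2-TZVP on geometries from B3LYP-D3(BJ)/def2-SVP in the gas phase and every barrier as measured from the separated molecules.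

The climb comes out as an 18.2 kcal/mol barrier above the separated molecules, in enthalpy at ωB97M-V/def2-TZVP//B3LYP-D3(BJ)/def2-SVP in the gas phase. The blind forecast of 14.5 kcal/mol for the barrier in enthalpy above the separated molecules at ωB97M-V/def2-TZVP//B3LYP-D3(BJ)/def2-SVP in the gas phase came out 3.7 kcal/mol too low. Across the whole step, the calculation has a reaction energy that comes to -79.8 kcal/mol between the separate, relaxed molecules of the two sides, in enthalpy at ωB97M-V/def2-TZVP//B3LYP-D3(BJ)/def2-SVP in the gas phase. The path runs in one stage.

Which pair of frontier orbitals lies closer across the two partners? Partner B offers the HOMO of partner B at -6.7 eV at B3LYP-D3(BJ)/def2-SVP, and partner A offers the LUMO of partner A at -1.6 eV at B3LYP-D3(BJ)/def2-SVP. The gap from the HOMO of partner B to the LUMO of partner A at B3LYP-D3(BJ)/def2-SVP, 5.2 eV, is smaller than the gap from the HOMO of partner A to the LUMO of partner B at B3LYP-D3(BJ)/def2-SVP, 8.0 eV.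

Next comes the geometry of the saddle point, which has a single imaginary frequency of 417i cm-1. Of the stretching of the two forming bonds in the imaginary mode, C3-C4 makes up 70%. Take the forming bonds one at a time, beginning with the carbon-carbon bond. The optimised structure has C3-C4 measuring 2.26 Å at the transition state. The forecast of 2.22 Å for C3-C4 came out 0.04 Å too short, which counts as a hit. The carbon-oxygen bond is the next to look at, and here the structure shows O7-C6 measuring 2.34 Å. The forecast of 2.38 Å for O7-C6 came out 0.04 Å too long, which counts as a hit. In the finished ring the calculation has C3-C4 measuring 1.44 Å at the product end of the path and O7-C6 measuring 1.35 Å.

One more convention belongs here: the bond orders are of Wiberg's kind, in the IAO basis and the charges are IAO charges, at B3LYP-D3(BJ)/def2-SVP. With that in hand, we can ask how far the bonds have come at the transition state. The forming bonds stand at a bond order of 0.26 for C3-C4 at the transition state and a bond order of 0.18 for O7-C6. Within the partners, the same structure has a bond order of 1.43 for N2-O7, a bond order of 2.06 for C3-N2 and a bond order of 2.53 for C4-C6. C3-C4 has covered 22% of the way to its product bond order, and O7-C6 has covered 16% of the way to its product bond order. The two forming bonds have made 19% of their change in bond order on average. The blind forecast that the transition state would be early holds: this is an early transition state.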